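In the step `[H]/[N:2]=[CH:7]\C(=C)[C:6](C)([OH:1])[CH:8]=C>>C=C([CH:7]([NH2:2])[CH:8]=C)[C:6](C)=[O:1]`, the reacting carbon C6 carries a hydroxyl group, a methyl group and a vinyl group, and its fourth neighbour is an unlabelled carbon with a terminal methylene group, which also bears the imine carbon C7. A class means here the same pattern of bonds that form, break or change their order, between the same elements; its members are steps of two public data sets, computed anew. The reactant is a tertiary alcohol: none of the four neighbours of C6 is a hydrogen, O1 is the hydroxyl oxygen and H1 is its hydrogen. C8 is the inner carbon of the vinyl group, bonded to C6 and to a terminal methylene carbon, and it bears one hydrogen. C7 also bears one hydrogen and is double-bonded to N2, and N2 carries one hydrogen of its own. The reactant as drawn holds three double bonds, one of them to nitrogen. Two bonds form and two break. C6-C8 breaks and C7-C8 forms, and the vinyl group passes from C6 to C7 with its double bond intact. O1-H1 breaks and N2-H1 forms, and H1 passes from oxygen to nitrogen. C6-O1 rises to a double bond and C7-N2 drops to a single bond. At the saddle point the reacting atoms form a ring of six atoms, in the sequence O1, H1, N2, C7, C8, C6. What is new in the product is a ketone at C6, which now bears the methyl group and a double bond to O1, and a primary amine at C7, which now bears the vinyl group and an amino group with N2 carrying two hydrogens. Electronic energies in the gas phase, barriers from the minimum at the reactant end of the path; both levels on geometries from B3LYP-D3(BJ)/def2-SVP. 80.0 kcal/mol at M06-2X/def2-TZVP, 79.7 kcal/mol at ωB97M-V/def2-TZVP: this step's barrier moves by -0.3 kcal/mol between the two. Of its class 31 steps are computed alike: for them that move has a median of -0.4 kcal/mol, and eight of ten lie between -1.3 kcal/mol and +0.8 kcal/mol: this step lies inside that span. Between M06-2X/def2-TZVP and ωB97M-V/def2-TZVP the class's median move is small, -0.4 kcal/mol: on a next step of this class computed alike it is the allowance that counts: 1.2 kcal/mol around the barrier at M06-2X/def2-TZVP with the median added, as in eight of ten or more of these steps. This step's own sum, 79.6 kcal/mol, misses its barrier at ωB97M-V/def2-TZVP by 0.1 kcal/mol: within the allowance; with nothing added the two barriers lie 0.3 kcal/mol apart; this step is one of the 31 steps counted.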